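Question: which bonds change in this step, between which atoms, and what sits at those atoms as drawn?

The reactant, `COc1cccc[c:8]1[N+:2]#[C-:7]`, is a six-membered aromatic carbon ring with two groups on neighbouring ring carbons. One of these carbons bears a methoxy group, whose oxygen links the ring to a methyl group. The other, C8, bears an isocyano group through its nitrogen, N2. Four ring carbons carry hydrogen, and C8 carries none: its three neighbours are two ring carbons and N2. N2 has a formal positive charge and a triple bond to C7. C7 is the end atom of the group, with a formal negative charge and N2 as its sole neighbour. The reacting atoms are thus one ring carbon and the two atoms of the isocyano group, with the methoxy-bearing carbon right next to C8.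

The product is `COc1cccc[c:8]1[C:7]#[N:2]`.

As drawn, from left to right, this step is a rearrangement of an isocyanide to a nitrile.

Two bonds change. C8-N2 breaks, and C8-C7 forms. Both of them have C8 at one end, and the other ends are the two atoms of one group, linked to each other by a triple bond in both structures as drawn. New in the product is a cyano group on C8, attached through its carbon: C7 now bears C8 and N2, N2 is the end atom, and neither carries a formal charge. The methoxy group and the four ring hydrogens stand in both structures in the same places.

In this class one molecule passes through the saddle point; level, geometries and harmonic frequencies: B3LYP-D3(BJ)/def2-SVP, gas phase; both barriers count from the reactant at its lowest located minimum.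

Added here is the change in zero-point energy, the energy that a molecule's vibrations keep even at absolute zero.

This reaction's barrier: 44.5 kcal/mol in electronic energy, 42.6 kcal/mol with zero-point energy; the correction is -1.9 kcal/mol.

In the 192 reactions counted for this class the median correction is -1.6 kcal/mol, four in five from -1.8 kcal/mol to -1.6 kcal/mol.

Among these reactions a correction of -1.6 kcal/mol brought the electronic barrier to the one with zero-point energy, within a margin of 0.2 kcal/mol, in at least four cases in five.

What the median correction gives here, 42.9 kcal/mol, misses the computed 42.6 kcal/mol by 0.3 kcal/mol: outside the margin.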